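`C[C:7]([O:8][CH2:3][C:6](F)=[CH2:5])=[S:2]`

S2-C5 has to form and O8-C3 has to break in `C[C:7]([O:8][CH2:3][C:6](F)=[CH2:5])=[S:2]>>C[C:7](=[O:8])[S:2][CH2:5][C:6](F)=[CH2:3]`. I read the left side now. C7 carries a methyl group, a double bond to S2 and a single bond to O8. O8 is joined to C3, and C3 to C6. C6 bears the fluorine and a double bond to C5. S2 has to reach C5 at the other end of that chain. C7-O8 rises to a double bond and S2-C7 drops to a single bond. C3-C6 rises to a double bond and C6-C5 drops to a single bond. I count S2, C7, O8, C3, C6 and C5: at the saddle point these reacting atoms form a ring of six atoms, a chair. As drawn, from left to right, this step is a [3,3] rearrangement of an O-allylic thiono compound to the S-allylic thiolo compound, drawn as one step.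

Now I put my questions. How high is the barrier? What is the reaction energy? How far does each number differ from level to level? I fix the geometries at B3LYP-D3(BJ)/def2-SVP: the saddle point and the minima on both sides are optimised there. Every other level I use is a single point on those geometries. The level is B3LYP-D3(BJ)/def2-SVP in the gas phase, the energies are given in electronic energy and a barrier is counted from the reactant at its lowest located minimum, unless something else is named.

I start at the geometry's own level, where the calculation finds a barrier that comes to 32.9 kcal/mol in electronic energy above the reactant at its lowest located minimum at B3LYP-D3(BJ)/def2-SVP in the gas phase. The step has a reaction energy of -13.0 kcal/mol in electronic energy between the reactant and the product, each at its lowest located minimum at B3LYP-D3(BJ)/def2-SVP in the gas phase.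

Next, with the same basis set, I get a barrier that comes to 35.3 kcal/mol in electronic energy above the reactant at its lowest located minimum at B3LYP/def2-SVP//B3LYP-D3(BJ)/def2-SVP in the gas phase. The two ends of the step stand at a reaction energy of -11.8 kcal/mol in electronic energy between the reactant and the product, each at its lowest located minimum at B3LYP/def2-SVP//B3LYP-D3(BJ)/def2-SVP in the gas phase. Set against B3LYP-D3(BJ)/def2-SVP, B3LYP/def2-SVP//B3LYP-D3(BJ)/def2-SVP raises the barrier, counted from the reactant at its lowest located minimum, by 2.4 kcal/mol; both barriers are in electronic energy in the gas phase.

I stay with that basis set and change the functional, and now I have a barrier that comes to 39.7 kcal/mol in electronic energy above the reactant at its lowest located minimum at ωB97X-D/def2-SVP//B3LYP-D3(BJ)/def2-SVP in the gas phase. For the ends of the step I note a reaction energy of -12.2 kcal/mol in electronic energy between the reactant and the product, each at its lowest located minimum at ωB97X-D/def2-SVP//B3LYP-D3(BJ)/def2-SVP in the gas phase. Set against B3LYP-D3(BJ)/def2-SVP, ωB97X-D/def2-SVP//B3LYP-D3(BJ)/def2-SVP raises the barrier, counted from the reactant at its lowest located minimum, by 6.8 kcal/mol; both barriers are in electronic energy in the gas phase.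

Then I change the basis set as well, and the saddle point now stands at a barrier that comes to 38.6 kcal/mol in electronic energy above the reactant at its lowest located minimum at M06-2X/def2-TZVP//B3LYP-D3(BJ)/def2-SVP in the gas phase. I write down a reaction energy of -12.5 kcal/mol in electronic energy between the reactant and the product, each at its lowest located minimum at M06-2X/def2-TZVP//B3LYP-D3(BJ)/def2-SVP in the gas phase. Set against B3LYP-D3(BJ)/def2-SVP, M06-2X/def2-TZVP//B3LYP-D3(BJ)/def2-SVP raises the barrier, counted from the reactant at its lowest located minimum, by 5.7 kcal/mol; both barriers are in electronic energy in the gas phase.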